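Start with the groups at the reacting atoms, and read them off the reaction as drawn: `O=c1o[cH:4][cH:5][c:2](-c2ccccc2)[cH:6]1.FC(F)(F)[C:7]#[CH:3]>>O=C1O[C@@H:4]2[CH:5]=[C:2](c3ccccc3)[C@H:6]1[C:7](C(F)(F)F)=[CH:3]2`. The step drawn here, read from left to right, is a Diels-Alder reaction of a 2-pyrone with an alkyne. The ring molecule has six ring atoms, five carbons and one oxygen, and a carbonyl group sits on the carbon beside that ring oxygen. What does each reacting atom carry? C4 stands next to the ring oxygen and bears a hydrogen. C5 bears a hydrogen as well. C2 bears the phenyl group. C6 bears a hydrogen and stands next to the carbonyl carbon. Now look at the alkyne: C7 carries the trifluoromethyl group, and C3 is the terminal carbon with its hydrogen. Which atoms pair up? Two bonds form: C6-C7 joins the carbon beside the carbonyl group to the carbon with the trifluoromethyl group, and C4-C3 joins the carbon beside the ring oxygen to the terminal carbon of the alkyne. What happens to the bonds in between? Write the ring molecule with double bonds at C6-C2 and C5-C4. C6-C2 drops to a single bond, C5-C4 drops to a single bond, and C2-C5 rises to a double bond. In the alkyne, the triple bond C7-C3 drops to a double bond. And what is new in the product? You now have a second six-membered ring, through C4, C5, C2, C6, C7 and C3, with the ring oxygen and the carbonyl carbon bridging C4 and C6. C4 now bears C3 beside its oxygen, C5 and hydrogen, and C6 bears C7 beside the carbonyl carbon, C2 and hydrogen. Gas phase, electronic energies, barriers from the separated molecules; the geometries come from B3LYP-D3(BJ)/def2-SVP. This step's barrier is 20.5 kcal/mol at M06-2X/def2-TZVP and 19.8 kcal/mol at ωB97M-V/def2-TZVP: it moves by -0.7 kcal/mol. The 163 steps of its class computed alike show -0.5 kcal/mol in the median for that change, eight of ten between -1.0 kcal/mol and -0.1 kcal/mol: this step lies inside that span. A small median move, -0.5 kcal/mol: what counts on a next step of this class computed alike is the allowance, 0.5 kcal/mol around the barrier at M06-2X/def2-TZVP with the median added: it held in eight of ten or more of these steps. For this step too the sum came within the allowance: 20.0 kcal/mol, 0.2 kcal/mol from its barrier at ωB97M-V/def2-TZVP; taken as it is, the barrier at M06-2X/def2-TZVP misses that at ωB97M-V/def2-TZVP by 0.7 kcal/mol; this step is itself among the 163 steps counted.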